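Student: How does this step run, and how high is its barrier: `C[CH:8]=[O:3].C[CH:6](C)[CH:1]=O>>C[C@H:8]([O:3][CH:1]=O)[CH:6](C)C`?

Tutor: The steps classed with this one are steps that start from two molecules, taken from a public data set and computed anew; they share one pattern of bonds with it: a carbon-carbon bond forms, a carbon-oxygen bond forms, a carbon-carbon bond breaks and a carbon-oxygen double bond becomes a single bond. In the steps of one class the same bonds change and the same ones share an atom; the members have at most 10 non-hydrogen atoms. In this step the bonds to make are C6-C8 and C1-O3, the bond to break is C6-C1, and C8-O3 drops to a single bond. Each of the two new bonds joins one molecule to the other, while C6-C1 lies within isobutyraldehyde and C8-O3 within acetaldehyde. In acetaldehyde, C8 is the carbonyl carbon: it is doubly bonded to O3 and bears a methyl group and a hydrogen. In isobutyraldehyde, C1 is the carbonyl carbon: it bears a hydrogen and a doubly bonded oxygen of its own, and it is joined to C6. C6 carries two methyl groups and a hydrogen. Each reactant has one hydrogen on its carbonyl carbon, so both are aldehydes. At the saddle point the reacting atoms C1, C6, C8 and O3 form a ring of four atoms. The product is a formate ester: O3 links C1 to C8, C8 is a stereocentre bearing its methyl group, its hydrogen, O3 and C6, and C6 bears C8 in place of C1.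

In this class two molecules meet at the saddle point; its barriers here are measured from the separated molecules, at B3LYP-D3(BJ)/def2-SVP, on that level's own geometries and harmonic frequencies, each gas ideal at 1 atm, 298.15 K. A free energy of activation holds more than the electronic barrier: the changes in zero-point energy and thermal enthalpy, and the entropy change times minus the temperature. A correction of +14.1 kcal/mol leads from this step's barrier of 66.6 kcal/mol in electronic energy to 80.7 kcal/mol in free energy. +13.8 kcal/mol is the entropy term by itself: where two molecules moved and turned freely, one unit does so at the saddle point, and the rest has become vibration. Four in five of 72 counted steps of the class show a correction from +11.1 kcal/mol to +15.2 kcal/mol, median +13.2 kcal/mol; this step's correction lies inside that range. An estimate for a further step of the class: its electronic barrier and 13.2 kcal/mol on top, give or take 2.1 kcal/mol; at least four counted steps in five bear that out. Here: 66.6 kcal/mol plus 13.2 kcal/mol makes 79.8 kcal/mol, against 80.7 kcal/mol computed: 0.9 kcal/mol apart, inside the margin.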